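`C/[CH:1]=[CH:6]\[CH2:7][O:9]/[CH:8]=[CH:5]/c1ccncc1`

A methyl group on C1 and a pyridine ring on C5 are what sit on the two carbons that have to be joined in this step: `C/[CH:1]=[CH:6]\[CH2:7][O:9]/[CH:8]=[CH:5]/c1ccncc1>>C[C@@H:1]([CH:6]=[CH2:7])[C@H:5](c1ccncc1)[CH:8]=[O:9]`. As drawn, from left to right, this step is a Claisen-type [3,3]-sigmatropic rearrangement of an allyl vinyl or allyl aryl ether, sulfide or amine.

The reactant is an ether with two carbon arms on O9. One is the allyl arm: C7 is a methylene carbon bonded to O9, and it is joined to C6, which is double-bonded to C1. C1 is the outer end of that double bond and bears the methyl group and one hydrogen; the methyl group and C7 stand cis across the double bond. The other is the vinyl arm: C8 is bonded to O9, bears one hydrogen and is double-bonded to C5. C5 is the outer end of this arm and bears one hydrogen and the pyridine ring, which is attached through the ring carbon opposite the ring nitrogen. The pyridine ring and O9 stand trans across that double bond.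

One bond forms and one breaks: C5-C1 forms, joining the outer ends of the two arms, and O9-C7 breaks, cutting the ether link on the allyl side. C8-O9 rises to a double bond, C7-C6 rises to a double bond, C5-C8 drops to a single bond and C6-C1 drops to a single bond. The six reacting atoms C1, C6, C7, O9, C8 and C5 form a ring at the saddle point, in a chair shape. In the product `[CH2:7]=[CH:6][C@H:1](C)[C@@H:5]([CH:8]=[O:9])c1ccncc1` the new C5-C1 bond links two stereocentres: C1 now bears the methyl group and a vinyl group, and C5 bears the pyridine ring and an aldehyde group.

The geometries come from B3LYP-D3(BJ)/def2-SVP; the barriers, electronic energies in the gas phase, count from the reactant at its lowest located minimum. This step's barrier is 32.6 kcal/mol at M06-2X/def2-TZVP and 31.3 kcal/mol at ωB97M-V/def2-TZVP: it moves by -1.3 kcal/mol. The class's own record, 2,091 steps computed alike: a median move of -1.1 kcal/mol, eight of ten from -1.6 kcal/mol to -0.2 kcal/mol: this step lies inside that span. What to allow for on a next step of this class computed alike: 0.9 kcal/mol around the barrier at M06-2X/def2-TZVP with the class's median added, as in eight of ten or more of these steps. Tried on this step: 31.5 kcal/mol expected, 31.3 kcal/mol found at ωB97M-V/def2-TZVP: off by 0.2 kcal/mol, inside the allowance.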